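What did the forecaster make of the two drawn molecules before any number was at hand? The forecaster thought of a cycloaddition in which a five-membered ring would close without an intermediate. The forecaster reasoned that both reacting molecules carry groups that pull electron density away, so the orbital match should be mediocre and the barrier should be neither very small nor very large. It reasoned that the methyl group next to one forming bond would push the barrier up somewhat. For the geometry, the forecaster argued that the carbon end of the nitrile oxide would be the better acceptor and mistook the methyl-bearing alkene carbon for the better donor (being beta to the cyano group, it is in fact the alkene's electrophilic end), so the carbon-carbon contact was expected to be the shorter of the two at the saddle point. The forecaster inferred that turning two pi bonds into two sigma bonds should release much energy, so the transition state was expected to come early.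

Which molecule is which has to be fixed before anything else: partner A is `CC(=O)[C:4]#[N+:9][O-:6]`, which bears C4, O6 and N9, and partner B is `C/[CH:7]=[CH:1]\C#N`, which bears C1 and C7. As drawn, C4-C7 forms and O6-C1 forms, so the product holds a ring of five atoms with the acetyl group on C4, the methyl group on C7 and the cyano group on C1.

What must be known about the geometry? How long is the carbon-carbon contact? The optimised saddle point has C4-C7 measuring 2.13 Å at the transition state. On that distance, the forecast of 2.20 Å for C4-C7 was 0.07 Å too long, which counts as a hit. And the contact to oxygen? There the same structure shows O6-C1 measuring 2.51 Å. The forecast of 2.50 Å for O6-C1 was 0.01 Å too short, which counts as a hit. For scale, the finished ring has C4-C7 measuring 1.51 Å at the product end of the path and O6-C1 measuring 1.46 Å.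

Lengths alone do not say how much bonding there is, and a bond order needs a definition: the charges are IAO charges and the bond orders are of Wiberg's kind, in the IAO basis, at B3LYP-D3(BJ)/def2-SVP. By that count, C4-C7 has covered 33% of the way to its product bond order at the transition state, and O6-C1 has covered 18% of the way to its product bond order. Over both, on average the two forming bonds stand at 25% of their change in bond order. As to where the saddle point lies on the path, the blind forecast that the transition state would be early holds: the saddle point is early.

How high is the climb, and from where is it counted? The convention comes before the number: what follows is electronic energy with zero-point energy at ωB97M-V/def2-TZVP on geometries from B3LYP-D3(BJ)/def2-SVP in the gas phase wherever nothing else is named, with each barrier counted from the complex of the two partners. What does the climb consist of? In the calculation, the 16.8 kcal/mol of electronic energy to distort partner A, the 5.1 kcal/mol of electronic energy to distort partner B and the electronic interaction energy of -15.2 kcal/mol between them add up to the barrier of 6.7 kcal/mol in electronic energy above the separated molecules at B3LYP-D3(BJ)/def2-SVP in the gas phase. That figure has its own starting point and its own kind of energy. From the complex, the calculation gives a barrier of 19.1 kcal/mol in electronic energy with zero-point energy above the complex of the two partners at ωB97M-V/def2-TZVP//B3LYP-D3(BJ)/def2-SVP in the gas phase. Set against this number, the blind forecast of 14.0 kcal/mol for the barrier in electronic energy with zero-point energy above the complex of the two partners at ωB97M-V/def2-TZVP//B3LYP-D3(BJ)/def2-SVP in the gas phase was 5.1 kcal/mol too low.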